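For the step `Brc1ccc(-c2cc[n:9]cc2)cc1.[CH2:7]1[O:3][O:2]1>>Brc1ccc(-c2cc[n+:9]([O-:3])cc2)cc1.[CH2:7]=[O:2]`, which bonds are made and broken, and how does its barrier stand among those of its class?

The bond to be made is N9-O3; the bonds to be broken are O3-O2 and O3-C7. As drawn, from left to right, this step is an oxidation of a pyridine at nitrogen to its N-oxide by a dioxirane.

The first molecule has a six-membered pyridine ring of five carbons and one nitrogen, N9. N9 is neutral, is bonded to two ring carbons and carries no substituent. The ring carbon para to N9 carries a phenyl ring through a carbon-carbon single bond, and that phenyl ring bears a bromine atom at its own para position. The second molecule is the dioxirane, a three-membered ring of C7, O2 and O3. C7 is a methylene carbon with two hydrogens, singly bonded to each of the two oxygens. O2 and O3 are singly bonded to each other, and neither oxygen bears any other group. Every atom in both molecules is formally neutral. O3 is the atom that changes partners: on the left it is bonded to C7 and O2, and on the right it is bonded to N9 alone.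

The right side holds two molecules. One is the oxidised pyridine, in which N9 bears O3 through the new single bond, with a formal positive charge on N9 and a formal negative charge on O3. The other is formaldehyde: O2-C7 rises to a double bond, and the three-membered ring is gone.

Measured from the separated molecules, the two barriers share one level, B3LYP-D3(BJ)/def2-SVP, which also gave geometries and harmonic frequencies; each gas counts as ideal, 1 atm, 298.15 K; in this class two molecules meet at the saddle point. Zero-point energy, thermal enthalpy and entropy all change on the way up; the first two changes, and minus the temperature times the third, make the electronic barrier a free energy of activation. This step's correction, +9.8 kcal/mol, is the barrier in free energy, 19.9 kcal/mol, less the electronic barrier, 10.1 kcal/mol. The entropy term alone comes to +9.9 kcal/mol: at the saddle point two molecules move as one unit, and free motion has turned into vibration. The median of the corrections over 33 counted steps of this class is +11.9 kcal/mol; between +9.9 kcal/mol and +12.5 kcal/mol lie four of five; the step told here lies under that range. With only the electronic barrier of a further step in hand: add 11.9 kcal/mol, keep 2.0 kcal/mol as margin; at least four of five counted steps lay inside. Applied here the rule yields 22.0 kcal/mol, the calculation 19.9 kcal/mol; that leaves 2.1 kcal/mol, which is outside the margin.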